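Consider the rearrangement `[H]/N=[C:6]1\O[CH:2]1[C:7](C)(C)[NH2:9]>>[H]/N=[C:6](\O[CH:2]=[C:7](C)C)[NH2:9]`, in which one molecule gives one molecule. How high is the barrier of this step, and where between reactant and product does its transition state stand? What follows is electronic energy at B3LYP-D3/TZVP in the gas phase wherever nothing else is named, with each barrier counted from the reactant as the data set optimised it on its own. The RGD1 data set reports no path followed from this saddle point at a DFT level; it assigned the saddle point to this reaction with a trained classifier; the energies, at B3LYP-D3/TZVP, are the set's own, and the bond orders and charges are ours, at B3LYP-D3(BJ)/def2-SVP on the set's geometries. The data set lists this step in the opposite direction: the side told here as the reactant is the one that it lists as the product, and the barrier told here is counted from the data set's own energies of the saddle point and of that side.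

The solution begins with the drawn structures. The reactant `[H]/N=[C:6]1\O[CH:2]1[C:7](C)(C)[NH2:9]` holds a ring of three atoms, made of C6, an oxygen atom and C2. C6 carries the exocyclic imine nitrogen. C2 carries one hydrogen and is bonded to C7, a carbon with two methyl groups and the amino nitrogen N9. The product `[H]/N=[C:6](/[NH2:9])O[CH:2]=[C:7](C)C` has no ring. There the oxygen atom joins C6 to C2, C6 bears both the imine nitrogen and N9, and C2 is doubly bonded to C7, which keeps its two methyl groups.

Setting the two pictures side by side gives the list of changes. C6-C2 breaks, which opens the ring. C7-N9 breaks, and C6-N9 forms, so the amino group stands on another carbon in the product. C7-C2 rises to a double bond. The four reacting atoms C6, C2, C7 and N9 are each involved in two of these changes, and at the transition state they form a ring of four atoms.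

Three questions remain open. How far apart are the reacting atoms at the saddle point? How far has each bond changed there? How high is the barrier, and what does the reaction energy come to?

On the geometry, the calculation gives C6-C2 at 1.65 Å and C7-N9 at 1.89 Å and C6-N9 at 1.51 Å at the transition state. The nitrogen atom sits between its two carbon partners, and C7-N9 at the transition state, 1.89 Å, is longer than C6-N9, 1.51 Å.

For the electronic picture, charges are IAO charges and bond orders are Wiberg bond orders in the IAO basis, at B3LYP-D3(BJ)/def2-SVP on the data set's geometries. The calculation gives for the new bond a C6-N9 bond order of 0.85 at the transition state, and for the bond that becomes double a C7-C2 bond order of 1.14. For the two breaking bonds, the bond order of C6-C2 at the transition state, 0.56, and that of C7-N9, 0.53, are about the same. Expressed as shares of each bond's change: C6-N9 stands at 73% of its change in bond order at the transition state, C6-C2 stands at 42% of its change in bond order, and C7-N9 stands at 48% of its change in bond order. Which bonds does the new one outrun? At the transition state, C6-N9 is further along than C6-C2, and at the transition state, C7-N9 is less advanced than C6-N9. How is charge spread over the ring of four? The calculation finds C6 with a charge of 0.41 e at the transition state and N9 with a charge of -0.39 e, beside C7 with a charge of 0.17 e and C2 with a charge of -0.11 e.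

Where does the transition state stand as a whole? Over the bonds, the three forming and breaking bonds have made 54% of their change in bond order on average, and the transition state is central.

The energies come next. The calculation gives a barrier in electronic energy at B3LYP-D3/TZVP in the gas phase (above the reactant as the data set optimised it on its own) that comes to 57.1 kcal/mol. For the balance of the two sides it gives a reaction energy in electronic energy at B3LYP-D3/TZVP in the gas phase (between the molecules of the two sides, each as the data set optimised it on its own) that comes to -26.2 kcal/mol. The way back meets an 83.3 kcal/mol reverse barrier in electronic energy at B3LYP-D3/TZVP in the gas phase (above the product as the data set optimised it on its own).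

In short: a barrier of 57.1 kcal/mol in electronic energy at B3LYP-D3/TZVP in the gas phase (above the reactant as the data set optimised it on its own); a central transition state.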